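Bonds for this step, labels as drawn in `CC[C@@:4]1(c2c(F)c(F)c(F)c(F)c2F)[CH2:2][C:7](=O)[O:3]1>>CC[C:4](c1c(F)c(F)c(F)c(F)c1F)=[O:3].O=[C:7]=[CH2:2]`: C2-C4 and O3-C7 break, C2-C7 and C4-O3 each rise to a double bond. As drawn, from left to right, this step is a [2+2] cycloreversion of a beta-lactone to a ketene and a carbonyl compound.

Now the molecules. The left side is one molecule, `CC[C@@:4]1(c2c(F)c(F)c(F)c(F)c2F)[CH2:2][C:7](=O)[O:3]1`. Its core is a four-membered ring: C4 bonded to C2, C2 to C7, C7 to O3, O3 to C4. Note for later: all four bonds of that ring are on my list of changes. C7 is the carbonyl carbon of the lactone. It holds an exocyclic oxygen by a double bond; that oxygen has no label and none of its bonds is on the list. O3 is the ring oxygen, bonded to C7 and C4 and to nothing else. C2 is a methylene group between C4 and C7, with two hydrogens and no other substituent. C4 is a quaternary carbon and the one stereocentre of the molecule: beyond O3 and C2 it bears an ethyl group and a pentafluorophenyl group. That aryl group is a six-membered ring with fluorine on all five carbons not linked to C4. The ethyl and aryl groups stay as they are, bonds included.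

Two molecules stand on the right. `CC[C:4](=[O:3])c1c(F)c(F)c(F)c(F)c1F` is the ketone: C4 now bears O3 as its carbonyl oxygen, alongside the ethyl and pentafluorophenyl groups, and is no longer a stereocentre. `[CH2:2]=[C:7]=O` is ketene: C7 now sits in the middle of a cumulated chain, with its oxygen on one side and C2 as the methylene end on the other.

Counted from the reactant at its lowest located minimum; in this class one molecule passes through the saddle point; all at B3LYP-D3(BJ)/def2-SVP in the gas phase, the geometries and harmonic frequencies too.

Zero-point energy is what a molecule's vibrations keep at absolute zero; a barrier takes in its change from starting point to saddle point.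

In electronic energy 50.5 kcal/mol, with zero-point energy 47.7 kcal/mol: this reaction's correction comes to -2.8 kcal/mol.

166 reactions counted for the class: a median correction of -3.0 kcal/mol, four in five between -3.5 kcal/mol and -2.6 kcal/mol.

A margin of 0.5 kcal/mol around the electronic barrier less 3.0 kcal/mol took in at least four in five of these reactions: keep it for a further reaction.

What the median correction gives here, 47.5 kcal/mol, misses the computed 47.7 kcal/mol by 0.2 kcal/mol: inside the margin.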